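`[H]/[N:2]=[CH:9]\C.[H]/[N:8]=[CH:4]/[CH:7]=[N:5]/C`

Look at the ring with me. At the saddle point the reacting atoms form a ring of six: C9, N2, N8, C4, C7 and N5. Every bond that changes lies in this ring.

Where do these atoms come from? You have two molecules. In `[H]/[N:2]=[CH:9]\C`, N2 is double-bonded to C9, and C9 carries a methyl group. In `[H]/[N:8]=[CH:4]/[CH:7]=[N:5]/C`, the chain runs N8, C4, C7, N5, with double bonds at N8-C4 and N5-C7 and a methyl group on N5.

What has to happen? Two bonds form, C9-N5 and N2-N8. C9-N2, N8-C4 and N5-C7 each drop to a single bond, and C7-C4 rises to a double bond. The product, `CC1NNC=CN1C`, is a six-membered ring.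

How was the saddle point found? It was optimised at B3LYP-D3(BJ)/def2-SVP, and so were the minima on both sides. M06-2X/def2-TZVP and ωB97M-V/def2-TZVP enter as single points on those structures.

Two questions are open for you now. How high is the barrier of this step, and how far does the number differ from level to level? The level is B3LYP-D3(BJ)/def2-SVP in the gas phase and the energies are given in electronic energy, unless something else is named; a barrier is counted from the separated molecules.

Begin with the shifts, one level after another. Set against B3LYP-D3(BJ)/def2-SVP, M06-2X/def2-TZVP//B3LYP-D3(BJ)/def2-SVP raises the barrier, counted from the separated molecules, by 9.1 kcal/mol, both in electronic energy in the gas phase. Now the second single-point level. Set against B3LYP-D3(BJ)/def2-SVP, ωB97M-V/def2-TZVP//B3LYP-D3(BJ)/def2-SVP raises the barrier, counted from the separated molecules, by 10.4 kcal/mol, both in electronic energy in the gas phase.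

And the barriers themselves? On the geometries optimised at B3LYP-D3(BJ)/def2-SVP, the saddle point's and those of the minima on both sides, the barrier in electronic energy above the separated molecules in the gas phase comes to 29.2 kcal/mol at B3LYP-D3(BJ)/def2-SVP, 38.3 kcal/mol at M06-2X/def2-TZVP and 39.7 kcal/mol at ωB97M-V/def2-TZVP.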